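`CC(C)(C)Oc1cc[c:3](-[c:7]2[n:4][o:5][c:6](=O)[o:1]2)cn1`

C3-N4 forms; C3-C7, N4-O5 and C6-O1 break; you read all four off the reaction as drawn: `CC(C)(C)Oc1cc[c:3](-[c:7]2[n:4][o:5][c:6](=O)[o:1]2)cn1>>CC(C)(C)Oc1cc[c:3]([N:4]=[C:7]=[O:1])cn1.O=[C:6]=[O:5]`. The step drawn here, read from left to right, is a loss of carbon dioxide from a dioxazolone to an isocyanate (the Lossen type).

What are you looking at on the left? The reactant `CC(C)(C)Oc1cc[c:3](-[c:7]2[n:4][o:5][c:6](=O)[o:1]2)cn1` holds two rings, joined by the single bond C3-C7. One is a six-membered pyridine ring with one ring nitrogen. The ring carbon next to that nitrogen carries a tert-butoxy group through its oxygen. C3 stands opposite that carbon across the ring, and one unsubstituted ring carbon lies between C3 and the ring nitrogen. The other ring is the five-membered dioxazolone. Walk round it and you meet C7, N4, O5, C6 and O1, and then C7 again. C6 carries a carbonyl oxygen outside the ring, C7 carries the pyridine ring, and N4 and O5 carry nothing outside the ring. No atom of the tert-butoxy group stands among the reacting atoms.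

Which bonds are lost? There are three: C3-C7, the link between the two rings, and N4-O5 and C6-O1 inside the five-membered ring. Which bond is new? There is one, C3-N4, and it ties the pyridine ring to the nitrogen.

What stands on the right? The five-membered ring is gone and two molecules take its place. In the isocyanate `CC(C)(C)Oc1cc[c:3]([N:4]=[C:7]=[O:1])cn1`, C3 now bears N4, and the chain runs on through C7 to O1, where C7-O1 rises to a double bond. In carbon dioxide, `O=[C:6]=[O:5]`, O5-C6 rises to a double bond, and C6 keeps its carbonyl oxygen.

Counted from the reactant at its lowest located minimum; in this class one molecule passes through the saddle point; all at B3LYP-D3(BJ)/def2-SVP in the gas phase, the geometries and harmonic frequencies too. Vibrations keep half a quantum each even at absolute zero: the zero-point energy; its change on the way to the saddle point goes into the barrier. 41.1 kcal/mol in electronic energy, 38.0 kcal/mol with zero-point energy: a correction of -3.1 kcal/mol. 233 reactions of the class are counted: their median correction is -3.2 kcal/mol, and four of five run from -3.3 kcal/mol to -3.0 kcal/mol. Taking 3.2 kcal/mol off the electronic barrier of each of these reactions gave the one with zero-point energy to within 0.2 kcal/mol in at least four cases in five: the margin to keep. Here: 37.9 kcal/mol with the median correction, 38.0 kcal/mol by the calculation: 0.1 kcal/mol apart, inside the margin.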